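At the reactant end of the path every bond stands as drawn on the left of this reaction: `Fc1c(F)c(F)c([C:7]2=[CH:6][CH:1]=[CH:9]C[CH2:4]2)c(F)c1F>>Fc1c(F)c(F)c([C:7]2=[CH:4]C[CH2:9][CH:1]=[CH:6]2)c(F)c1F`. The step drawn here, read from left to right, is a [1,5]-sigmatropic hydrogen shift.

The reactant is a cyclohexadiene, a six-membered carbon ring with two double bonds. One double bond joins C7 and C6, the other joins C1 and C9, and a single bond links C6 to C1, so the four atoms C7, C6, C1 and C9 form an unbroken diene. The ring closes through two saturated carbons: C9 is bonded to a methylene group that carries no label, that methylene group is bonded to C4, and C4 is bonded to C7. C4 is itself a methylene carbon. Its two hydrogens are H4 and a second one without a label, which stays on C4 throughout the step.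

C7 holds no hydrogen. It bears a pentafluorophenyl group, a benzene ring with a fluorine on each of its five other carbons. C6, C1 and C9 each bear one hydrogen and no other group. Counted from C4, the chain runs C4, C7, C6, C1, C9, five carbons in all, and the pentafluorophenyl group stands on the second of them, directly beside C4, the carbon that gives up H4.

H4 moves between the two ends of this chain. H4-C9 forms and H4-C4 breaks. In the same step C4-C7 rises to a double bond and C6-C1 rises to a double bond, while C7-C6 drops to a single bond and C1-C9 drops to a single bond. The unlabelled methylene group keeps its place between C4 and C9, and the pentafluorophenyl group keeps its place on C7.

In the product, C4 bears one hydrogen and C9 bears two, the former H4 among them. C9 is now the saturated carbon next to the unlabelled methylene group, and C4 has become a ring carbon of a double bond. The diene now runs C4, C7, C6, C1. C7 stood at the end of the diene in the reactant and stands inside it in the product. Reactant and product are thus isomers, each a cyclohexadiene with one pentafluorophenyl group on C7.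

Counted from the minimum at the reactant end of the path, the energies are electronic, at B3LYP-D3(BJ)/def2-SVP in the gas phase; how far a bond has come is measured by the share made of its change in Wiberg bond order from end to end of the path. The barrier comes to 44.3 kcal/mol, the reaction energy to +1.6 kcal/mol. The saddle point has H4-C9 at 1.51 Å (bond order 0.44) and H4-C4 at 1.52 Å (bond order 0.43). There the two forming and breaking bonds have come 50% of their way on the mean; in its class, 508 steps computed alike, the median is 49% and eight of ten lie between 47% and 51%: this step lies at the upper edge of that span. Up to a reaction energy of -3.4 kcal/mol, their median, these steps make up the half with the lower reaction energies, with saddle points at a median of 49%; the other half at 50%: in this class the two halves do not part clearly; this step is of the half with the higher reaction energies. Three classes computed alike, in the order of their median reaction energies, each with that median and with the median of how far the bonds have come at its saddle points: a 1,3-dipolar cycloaddition of an azomethine ylide to an alkene, 258 steps: -43.0 kcal/mol, 27%; a [2+2] cycloaddition of two ketenes to a cyclobutane-1,3-dione, 68 steps: -27.8 kcal/mol, 39%; this step's class, 508 steps: -3.4 kcal/mol, 49%.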